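Which groups sit on the reacting atoms of `C=C[C:4]#[N+:8][O-:3].C[C:2](C)=[CH:5]Cl>>C=C[C:4]1=[N:8][O:3][C@H:5](Cl)[C:2]1(C)C`? As drawn, from left to right, this step is a 1,3-dipolar cycloaddition of a nitrile oxide to an alkene.

In the nitrile oxide, C4 carries a vinyl group and is triply bonded to N8, which bears a formal positive charge. O3, bonded to N8, bears a formal negative charge. In the alkene, C2 carries two methyl groups, and C5, at the other end of the double bond, carries one chlorine and one hydrogen.

Which bonds are new on the product side? C4-C2 forms, joining the nitrile oxide carbon to the alkene carbon with the two methyl groups. O3-C5 forms, joining the oxygen to the carbon with the chlorine.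

What is gone? No link between two atoms vanishes from the drawing. C2-C5 drops to a single bond, and C4-N8, a triple bond in the nitrile oxide, is a double bond in the product. The formal charges on N8 and O3 are gone as well.

What is the product? It is one molecule with a ring of five atoms, running C4, N8, O3, C5, C2. C5 is a stereocentre, drawn as a single enantiomer.

The energies are electronic, in the gas phase; both levels are run on one set of geometries, from B3LYP-D3(BJ)/def2-SVP; each reaction energy is taken between the separate, relaxed molecules of the two sides. For this step the calculation gives a reaction energy of -41.4 kcal/mol at B3LYP-D3(BJ)/def2-SVP and of -48.8 kcal/mol at ωB97M-V/def2-TZVP: a shift of -7.4 kcal/mol. Over 1,539 counted steps of this class, the shift has its median at -7.2 kcal/mol; -9.6 kcal/mol to -5.8 kcal/mol holds eight of ten; this step is among those counted and lies inside that span. On a further step of the class, take 7.2 kcal/mol off the value at B3LYP-D3(BJ)/def2-SVP, and the result estimates that step's reaction energy at ωB97M-V/def2-TZVP, give or take 2.4 kcal/mol, as far as that span reaches from the median; what the margin covers is the shift's spread among the counted steps, not the error of either level. Worked on this step, -41.4 kcal/mol less 7.2 kcal/mol makes -48.6 kcal/mol, against -48.8 kcal/mol at ωB97M-V/def2-TZVP, 0.2 kcal/mol away, inside the margin.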